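Question: for the reaction `C1CC1[N+:5](=[CH2:6])[O-:9].C[C:8]#[C:7]c1cccnc1>>C[C:8]1=[C:7](c2cccnc2)[O:9][N:5](C2CC2)[CH2:6]1`, where on its path does the transition state lie, and how do the bonds change along the way?

Answer. Start with the left-hand partner, `[CH2:6]=[N+:5]([O-:9])C1CC1`. Its nitrogen N5 carries a formal positive charge, a cyclopropyl group and oxygen O9, which bears a formal negative charge, and N5 is double-bonded to C6, a methylene end. The right-hand partner, `C[C:8]#[C:7]c1cccnc1`, has a triple bond between C7 and C8. C8 carries a methyl group, and C7 carries a pyridine ring, attached through one of its ring carbons. In the product, `C[C:8]1=[C:7](c2cccnc2)[O:9][N:5](C2CC2)[CH2:6]1`, C6 is bonded to C8 and O9 is bonded to C7, so the methyl-bearing carbon sits next to the methylene carbon and the pyridine-bearing carbon sits next to oxygen. The two new bonds are therefore C6-C8 and O9-C7. C6-N5 drops to a single bond, C8-C7 is drawn as a double bond, and the formal charges are gone. The new ring has five members, N5, C6, C8, C7 and O9, and the cyclopropyl group stays on N5.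

As drawn, from left to right, this step is a 1,3-dipolar cycloaddition of a nitrone to an alkyne.

The answer has to place the transition state on the path and settle the sequence of the two new bonds. Throughout, the level is B3LYP-D3(BJ)/def2-SVP in the gas phase, the energies are given in electronic energy and a barrier is counted from the complex of the two partners, unless something else is named. In the same way, charges are IAO charges and bond orders are Wiberg bond orders in the IAO basis.

The atoms to watch are C6 and C8 on one side of the forming ring, O9 and C7 on the other. At 4% of the stretch of the path in which the bonds change, the electronic energy at B3LYP-D3(BJ)/def2-SVP in the gas phase is 9.4 kcal/mol above the complex of the two partners, with C6-C8 at 2.62 Å (bond order 0.07), O9-C7 at 2.54 Å (0.05).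

Where does the transition state lie? The transition state is reached at 37% of the stretch of the path in which the bonds change. How high does it stand? The calculation gives a barrier that comes to 17.4 kcal/mol in electronic energy above the complex of the two partners at B3LYP-D3(BJ)/def2-SVP in the gas phase. Beside it stands a barrier that comes to 20.5 kcal/mol in electronic energy above the complex of the two partners at ωB97M-V/def2-TZVP//B3LYP-D3(BJ)/def2-SVP in the gas phase.

How far have the two forming bonds changed at that transition state? At the transition state the two forming bonds stand, on average, at 32% of their change in bond order; under 40% counts as early and over 60% as late, so it is early; the per cent of the stretch measures something else, the place on the way. And which of C6-C8 and O9-C7 has come further there? C6-C8 is further along than O9-C7 at the transition state.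

The path runs in one stage. Do the two bonds change together or one after the other? Along the path C6-C8 changes before O9-C7. Placed bond by bond, C6-C8 is half changed at 43% of the stretch of the path in which the bonds change, and O9-C7 is half changed at 63% of that stretch.

The same two pairs of atoms, C6 with C8 and O9 with C7, now come up once again. At 76% of the stretch of the path in which the bonds change, the electronic energy at B3LYP-D3(BJ)/def2-SVP in the gas phase is 3.6 kcal/mol below the complex of the two partners, with C6-C8 at 1.58 Å (bond order 0.91), O9-C7 at 1.83 Å (0.67). At 76% of that stretch the path is not yet at its end: the energy there lies 32.5 kcal/mol above the minimum at the product end of the path. The step has a reaction energy that comes to -36.1 kcal/mol in electronic energy between the minima at the two ends of the path at B3LYP-D3(BJ)/def2-SVP in the gas phase.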